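The bonds to be made and broken can all be read from one scheme: `N#C/[CH:6]=[CH:10]/Cl.C[C:8](=[O:5])[O:9][OH:1]>>N#C[C@@H:6]1[C@@H:10](Cl)[O:1]1.C[C:8]([OH:5])=[O:9]`. The step drawn here, read from left to right, is an epoxidation of an alkene by a peracid (the Prilezhaev reaction).

Three bonds have to form: C6-O1, C10-O1 and H1-O5. Two bonds have to break: O1-H1 and O1-O9. C6-C10 drops to a single bond, C8-O5 drops to a single bond, and O9-C8 rises to a double bond.

Start with the alkene, `N#C/[CH:6]=[CH:10]/Cl`. Its two alkene carbons are C6 and C10, and each carries one hydrogen. C6 bears the cyano group, attached through the carbon of that group. C10 bears a chlorine. The drawing places the cyano group and the chlorine trans across the double bond, and neither alkene carbon has any other substituent.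

The oxidant is `C[C:8](=[O:5])[O:9][OH:1]`, a peracid with a methyl group on C8. C8 has a double bond to O5 and a single bond to O9. O9 is joined to O1, and O1 carries H1. Reading along the chain gives the methyl group, C8, O9, O1 and H1, with O5 on the side at C8.

O1 is the atom that passes from the peracid to the alkene. It parts from O9 and from H1, and it ends up bonded to both C6 and C10. H1 stays with the acid part and moves across to O5. So the acid group comes out with its two oxygens in exchanged roles: O9, once a peroxide oxygen, is now the carbonyl oxygen, and O5, once the carbonyl oxygen, now carries the hydrogen.

The first product, `N#C[C@H:6]1[O:1][C@@H:10]1Cl`, is an epoxide, a three-membered ring of two carbons and one oxygen. The cyano group still sits on C6 and the chlorine on C10, and both of these carbons are now bonded to O1. The second product, `C[C:8](=[O:9])[OH:5]`, is acetic acid, and it holds C8, O5, O9 and H1. The cyano group, the chlorine and the methyl group appear nowhere in the list of bonds that change.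

Energies are electronic, at B3LYP-D3(BJ)/def2-SVP in the gas phase, counted from the complex of the two partners; how far a bond has come means the share made of its change in Wiberg bond order between the path's two ends. 28.1 kcal/mol up to the saddle point, -48.1 kcal/mol from end to end of the path. The saddle point in numbers: C6-O1 2.21 Å (bond order 0.26), C10-O1 1.81 Å (bond order 0.46), H1-O5 1.56 Å (bond order 0.19), O1-H1 1.03 Å (bond order 0.67) and O1-O9 1.82 Å (bond order 0.52). 31%: so far, on the mean, the several forming and breaking bonds have come at the saddle point; over 120 steps of the class, computed alike, the median is 28%, and the middle eight tenths run from 23% to 32%: this step lies at the upper edge of that span, within a point of its end. Cut in two at their median reaction energy, -52.6 kcal/mol, these steps part so: the more downhill half has its saddle points at a median of 27%, the other half at 29%: in this class the bonds have come less far at the saddle points of the more downhill steps; this step is of the less downhill half. Three classes computed alike, in the order of their median reaction energies, each with that median and with the median of how far the bonds have come at its saddle points: this step's class, 120 steps: -52.6 kcal/mol, 28%; a 1,3-dipolar cycloaddition of a sulfine (a thiocarbonyl oxide) to an alkene, 299 steps: -30.6 kcal/mol, 37%; a [1,5]-sigmatropic hydrogen shift, 508 steps: -3.4 kcal/mol, 49%. Eight of ten or more of the steps of this step's class keep within 5 points of its median; allow for as much on a next step of the class; less far the more downhill that next step is. At the more reliable ωB97M-V/def2-TZVP the median reaction energy for the 1,3-dipolar cycloaddition of a sulfine to an alkene would be about -27 kcal/mol in place of -30.6 kcal/mol.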